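The groups on and next to the reacting atoms can be read from the reaction as drawn: `C[C:3]([CH3:7])=[C:9](c1cccc(C#N)c1)[CH:8]=[O:6]>>C[C:3](=[CH2:7])/[C:9](c1cccc(C#N)c1)=[CH:8]\[OH:6]`. As drawn, from left to right, this step is a [1,5] sigmatropic shift of hydrogen from a methyl group, cis to the carbonyl group, to the oxygen of an enone or enal, giving a dienol. In the reactant, C7 is one of the two methyl carbons on C3, and H7 is one of its three hydrogens. C3 bears the other methyl group and is joined by a double bond to C9. C9 bears a phenyl ring with a cyano group in the meta position, and it also bears C8, the carbon of the formyl group. C8 carries one hydrogen and is joined by a double bond to O6. In the step, the H7-C7 bond breaks and the H7-O6 bond forms. In the same step, C7-C3 rises to a double bond, C3-C9 drops to a single bond, C9-C8 rises to a double bond, and C8-O6 drops to a single bond. In the product, C7 is a methylene end, and O6 is a hydroxyl oxygen on C8, bearing the former H7. Gas phase, electronic energies, barriers from the reactant at its lowest located minimum; the geometries come from B3LYP-D3(BJ)/def2-SVP. This step's barrier reads 28.0 kcal/mol at M06-2X/def2-TZVP and 28.6 kcal/mol at ωB97M-V/def2-TZVP, a move by +0.6 kcal/mol. In its class 225 steps are computed alike, median move +0.5 kcal/mol; the middle eight tenths reach from +0.2 kcal/mol to +0.8 kcal/mol: this step lies inside that span. What carries over to a next step computed alike is the barrier at M06-2X/def2-TZVP plus the class's median, with an allowance of 0.3 kcal/mol, as an estimate of the barrier at ωB97M-V/def2-TZVP: eight of ten or more of the steps counted came within the allowance. With nothing added this step's barriers at M06-2X/def2-TZVP and at ωB97M-V/def2-TZVP lie 0.6 kcal/mol apart; after the median is added the sum, 28.5 kcal/mol, stands 0.1 kcal/mol away, within the allowance. The 225 steps counted include this step.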